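`C[C:1](/[CH:3]=[CH:5]\N)=[C:6](/C)N`

Amino groups sit on both ends of the four-carbon chain, and methyl groups on C1 and C6: `C[C:1](/[CH:3]=[CH:5]\N)=[C:6](/C)N>>C[C:1]1=[CH:3][C@@H:5](N)[C@@:6]1(C)N`. A carbon-carbon bond forms, a carbon-carbon single bond becomes a double bond and two carbon-carbon double bonds become single bonds: this step and the other members of its class, steps that start from one molecule, taken from a public data set and computed anew, share this pattern of bonds. The sorting looks at the changing bonds and at which of them share an atom, at nothing beyond in the molecule; the members hold up to 10 non-hydrogen atoms. The reactant is an open-chain conjugated diene: the double bonds C6-C1 and C3-C5 are joined by the single bond C1-C3, and C6, C1, C3 and C5 are the reacting atoms. C6, one end of the chain, carries a methyl group and an amino group. C5, the other end, carries one hydrogen and one amino group. Of the inner carbons, C1 carries a methyl group and C3 a hydrogen. As drawn, the amino group on C5 is cis to C1 across C3-C5, and the methyl group on C6 is cis to C3 across C6-C1. The two chain ends bond to each other: C6-C5 forms. C6-C1 drops to a single bond, C3-C5 drops to a single bond, and C1-C3 rises to a double bond. The product has a new ring of four carbons, with C1-C3 as its one double bond. C5 now bears a hydrogen and an amino group beside its two ring bonds, C6 a methyl group and an amino group beside its two, and both are stereocentres with a drawn configuration. Geometries from B3LYP-D3(BJ)/def2-SVP; on them electronic energies in the gas phase, barriers from the minimum at the reactant end of the path. The barrier of this step: 46.1 kcal/mol at B3LYP-D3(BJ)/def2-SVP; 47.7 kcal/mol at ωB97M-V/def2-TZVP; the move, +1.6 kcal/mol. Among the 388 steps of its class computed alike the median move is +1.2 kcal/mol; between -0.1 kcal/mol and +2.5 kcal/mol lie eight of ten: this step lies inside that span. A median move of +1.2 kcal/mol is less than the scatter around it: the allowance counts for more than the median; take the barrier at B3LYP-D3(BJ)/def2-SVP of a next step computed alike and add the median of its class; the barrier at ωB97M-V/def2-TZVP should lie within 1.3 kcal/mol of that: the sum lay that near in eight of ten or more of the steps counted. Taken as it is, this step's barrier at B3LYP-D3(BJ)/def2-SVP misses the one at ωB97M-V/def2-TZVP by 1.6 kcal/mol; with the median added it reads 47.3 kcal/mol and misses by 0.4 kcal/mol: within the allowance. This step is one of the 388 steps counted.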